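Which bonds have to be made and which broken in `O=[N+]([O-])c1cccc([C:7]2=[CH:2][C@H:1]3O[C@@H:5]2[CH:8]=[CH:6]3)c1>>O=[N+]([O-])c1cccc(-[c:7]2[cH:2][cH:1]o[cH:5]2)c1.[CH:6]#[CH:8]`? Two bonds break, C1-C6 and C5-C8, and none is drawn as forming. As drawn, from left to right, this step is a retro-Diels-Alder loss of an alkyne from a 7-oxanorbornadiene to a furan.

Now look at the reactant with me. Follow its six-membered carbon ring round: C1, C2, C7, C5, C8, C6, and back to C1. An oxygen atom bridges C1 and C5, and you can see that this makes those two carbons the bridgeheads. Each of them bears one hydrogen besides its bond to the oxygen. The ring holds two drawn double bonds, C2-C7 and C8-C6. What sits on those four atoms? C2, C6 and C8 bear one hydrogen each. C7 bears no hydrogen: it carries the aryl substituent, a benzene ring with a nitro group meta to the link. That aryl ring and its nitro group take no part in any of the listed bond changes, and the oxygen bridge keeps both its bonds.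

What do the two breaking bonds set free? C6 and C8 leave as acetylene, `[CH:6]#[CH:8]`, each carbon with its hydrogen, and C8-C6, a double bond in the reactant, is the triple bond of that small molecule. What stays behind is `O=[N+]([O-])c1cccc(-[c:7]2[cH:2][cH:1]o[cH:5]2)c1`, and what is new in it is the furan ring of oxygen, C1, C2, C7 and C5. In that ring C1-C2 rises to a double bond, C7-C5 rises to a double bond, and C2-C7 drops to a single bond.

Both barriers are electronic energies in the gas phase, counted from the reactant at its lowest located minimum, on geometries from B3LYP-D3(BJ)/def2-SVP. At M06-2X/def2-TZVP this step's barrier is 38.0 kcal/mol, at ωB97M-V/def2-TZVP 41.5 kcal/mol: a move by +3.5 kcal/mol. Eight of ten of the 153 steps of its class computed alike show a move between +3.4 kcal/mol and +4.3 kcal/mol, with a median of +3.8 kcal/mol: this step lies inside that span. Add the class's median to a barrier at M06-2X/def2-TZVP: in eight of ten or more of these steps the sum lay within 0.5 kcal/mol of the barrier at ωB97M-V/def2-TZVP; on a next step of the class allow for as much. Held against this step: the sum, 41.8 kcal/mol, lies 0.3 kcal/mol from the barrier at ωB97M-V/def2-TZVP, 41.5 kcal/mol: inside the allowance.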